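What can be trusted before any calculation? Only the drawing: `Cc1ccc(cc1)C(c1sc(Nc2ccc(cc2)Cl)c(c1C)[C@@:11]([NH2+:2]CCC)(OC)[O-:3])=O.[nH:8]1[c:5](cccc1)=[O:10]>>C([NH:2][C@@:11]([OH:3])(OC)c1c(sc(c1C)C(=O)c1ccc(cc1)C)Nc1ccc(cc1)Cl)CC.c1cc[c:5]([OH:10])[n:8]c1`. On the left, C11 holds four groups: N2, O3, a methoxy group and a sulfur-containing ring. N2 carries a propyl group, H2 and a formal positive charge. O3 sits on the same carbon and carries a formal negative charge. In the pyridone, H8 sits on the ring nitrogen N8, and C5, next to N8, has a double bond to O10. On the right, O3 bears the former H8, O10 bears the former H2, and both formal charges are gone.

Which bonds must change? Two bonds form, O3-H8 and H2-O10, and two break, N2-H2 and N8-H8. As drawn, the step is a proton relay through 2-pyridone that turns a zwitterionic tetrahedral adduct into the neutral one.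

What could be said from the structures alone? The forecaster reasoned that each proton movement would be driven by a very acidic donor or a very basic acceptor. It expected the heavy atoms to need little reorganisation. It expected both features to ease the barrier. The forecaster thought the negatively charged O3 would be the strongest driving element, so H8 should sit close to O3, near a shared position. The forecaster reasoned that O10 would become strongly basic only once N8 lost H8. It expected H2 to remain at a greater distance from O10, short of a formed bond.

Such reasoning needs testing against distances. What do the two bonds that must break look like on the reactant side? The calculation yields N2-H2 at 1.04 Å in the path's first minimum and an N8-H8 distance of 1.05 Å at the reactant end. And where do the two protons sit at the transition state? The optimised structure shows an O3-H8 distance of 1.16 Å and H2-O10 at 1.48 Å and N2-H2 at 1.10 Å and N8-H8 at 1.34 Å in the transition structure. The guess of 1.20 Å for O3-H8 was 0.04 Å too long. For H2, the forecast of 1.35 Å for H2-O10 turned out 0.13 Å too short.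

Can lengths alone say how far each bond has changed? A second measure is needed, and the bond orders are of Wiberg's kind, computed with GFN2-xTB. Around H8, the saddle point shows an O3-H8 bond order of 0.50 at the saddle and an N8-H8 bond order of 0.37. Around H2, it shows an H2-O10 bond order of 0.19 and an N2-H2 bond order of 0.69. What of the heavy atoms next to the moving protons? Here the computed structure has a C11-N2 bond order of 0.80 and an O10-C5 bond order of 1.38.

That leaves the energy, and its terms must be clear. For what comes next, energies are gas-phase free energy (298 K, 1 atm, Grimme's treatment of low modes), measured from the path's first minimum, unless said otherwise; in that minimum the molecules lie together as a single complex. Behind energies and coordinates stands OrbMol v2 (a neural network potential). How high is the step, then? The calculation arrives at a 2.1 kcal/mol barrier. The blind forecast of 3.0 kcal/mol for the barrier proved 0.9 kcal/mol too high. And what separates the two sides of the step? Here the figure is a -1.2 kcal/mol reaction energy between the minima at either end, the products staying together as one complex. The path was followed from one initial conformer. The potential approximates ωB97M-V/def2-TZVPD. The energy of the saddle point was lowered by three tenths of a kcal/mol, to agree with DFT on steps of this kind.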